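`CS[C:2](=[S:3])[O:8][CH2:1][CH2:5]c1ccc(C#N)cc1>>CS[C:2]([SH:3])=[O:8].N#Cc1ccc([CH:5]=[CH2:1])cc1`

`CS[C:2](=[S:3])[O:8][CH2:1][CH2:5]CC#N>>CS[C:2]([SH:3])=[O:8].N#CC[CH:5]=[CH2:1]`

Taken from left to right as drawn, each of the two reactions is a Chugaev elimination.

Both members share one reacting end. C2 carries a methylsulfanyl group, a double bond to S3 and a single bond to O8; O8 sits on the methylene carbon C1, and C1 is joined to C5, which bears H5. That whole stretch stands inside the one molecule on the left-hand side of each reaction. The right-hand side of each holds two molecules. One is the same in both members: a small molecule made of C2, S3, O8, H5 and the methylsulfanyl group. The other is an alkene built on C5 and C1, and it carries the group that differs.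

The bonds change in the same way in both reactions. H5-S3 forms, H5-C5 breaks and C1-O8 breaks. C5-C1 rises to a double bond, O8-C2 rises to a double bond, and C2-S3 drops to a single bond.

The one change from member to member is the group on C5. In the 4-cyanophenyl member it is a benzene ring, joined to C5 through one ring carbon, with the cyano group on the ring carbon opposite. In the cyanomethyl member it is a methylene carbon carrying the cyano group. On both sides of both reactions, the group sits directly on C5, an atom whose bonds change: on a saturated carbon at the left, on an alkene carbon at the right.

One definition serves both members: right-hand side less left-hand side, taken between the separate, relaxed molecules of the two sides; the structures of reactants and products were optimised once, at B3LYP-D3(BJ)/def2-SVP, and their harmonic frequencies come from that level too; neither the level nor the medium changes: each number is a reaction energy at B3LYP-D3(BJ)/def2-SVP in the gas phase; two reaction energies within 1.0 kcal/mol of each other are too close to call; otherwise the more negative one is named as the lower; free energy is meant at 298.15 K, with each molecule as an ideal gas at 1 atm; one molecule ends as two in both reactions: translation and rotation are gained at the cost of vibration, a gain of entropy that the free energy counts and the electronic energy does not.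

The 4-cyanophenyl member's reaction energy in electronic energy amounts to 11.9 kcal/mol, the cyanomethyl member's to 16.0 kcal/mol: a difference of 4.1 kcal/mol, and the 4-cyanophenyl member lies lower.

For the reaction energy in free energy the calculation returns -6.1 kcal/mol for the 4-cyanophenyl member and -2.4 kcal/mol for the cyanomethyl member: the 4-cyanophenyl member is lower in reaction energy by 3.7 kcal/mol.

On paper, the cyanomethyl member's reaction forwards and the 4-cyanophenyl member's backwards add up to an exchange, whose energy is the cyanomethyl member's reaction energy less the 4-cyanophenyl member's.

Between electronic energy and free energy the shifts in reaction energy are -18.0 kcal/mol for the 4-cyanophenyl member, -18.4 kcal/mol for the cyanomethyl member; the difference reads +4.1 kcal/mol in electronic energy and +3.7 kcal/mol in free energy and so changes by 0.4 kcal/mol.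

In this class, where 124 pairs of 141 reactions are counted, signs aside, the median is 18.4 kcal/mol for a reaction energy's shift and 0.6 kcal/mol for a difference's change, and 1.0 kcal/mol bounds the change in eight pairs out of ten; ranking is possible in electronic energy for 96 pairs: in free energy the ranking comes out the same in 85, opposite in none, too close to call in 11; this pair is one of the pairs counted for the class.

On a further pair from this class, the difference in free energy can be put equal to the one in electronic energy, a rule that is off by 1.0 kcal/mol or less eight times out of ten; the lower member stays the lower in 85 of 96 pairs that can be ranked; for a single reaction energy the median shift is 18.4 kcal/mol: at least twice a difference's 0.6 kcal/mol; agreement between the two settings is counted; the accuracy of the harmonic treatment is a separate matter.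

For this pair the rule is off by 0.4 kcal/mol, a miss within the 1.0 kcal/mol that covers eight pairs in ten; in electronic energy as in free energy, the lower reaction energy belongs to the 4-cyanophenyl member.

How often such an estimate holds was counted on some computed cases of the class; for further cases it may hold less often.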